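I begin with what the forecaster could see. It saw the two drawn structures, the list of bonds that change, the level and the medium. It saw no number of the calculation.

I write down the same picture for myself: `[H]/N=[C:8](/N)[C:3](=C)C[C:5](C)=[O:4]>>[H]/N=[C:8](/N)[O:4][C:5]1(C)C[C:3]1=C`. In the reactant C8, the amidine carbon, is bonded to C3. C3 carries a terminal methylene group. One methylene group links C3 to C5, the ketone carbon, which bears a methyl group and O4. In the product C8 is bonded to O4, and C5 sits in a three-membered ring. So C5-C3 forms. C8-O4 forms. C8-C3 breaks. C5-O4 drops to a single bond. The four reacting atoms make a ring of four at the saddle point.

Now the forecaster's reasoning. The forecaster pictured a shift of the amidine carbon from carbon to oxygen, joined to a closure of the small ring. It reasoned that the oxygen would have to give up much of its double-bond character. The forecaster judged that the new bond to oxygen would not pay for the lost ketone and the lost carbon-carbon bond. It expected the product to lie above the reactant, so it expected a late transition state, with both new bonds advanced. The forecaster thought that only the amidine nitrogens could spread any charge, so it expected a four-centre change of this kind to be costly.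

I turn to the geometry. The calculation puts C5-C3 at 1.72 Å and C8-O4 at 1.79 Å and C8-C3 at 2.01 Å at the transition state. Next I ask what the bonds are worth there, and I fix the terms: the charges are IAO charges and the bond orders are of Wiberg's kind, in the IAO basis, at B3LYP-D3(BJ)/def2-SVP on the data set's geometries. The calculation gives a C5-C3 bond order of 0.54 at the transition state, a C8-O4 bond order of 0.43 and a C8-C3 bond order of 0.37. The carbonyl bond shows a C5-O4 bond order of 1.17. On how far each has come: C5-C3 has made 56% of its change in bond order, and C8-O4 has made 42% of its change in bond order. For the breaking bond, C8-C3 has made 63% of its change in bond order. Over the set, the three forming and breaking bonds have made 54% of their change in bond order on average.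

Now I need energies. The convention comes in here: barriers are counted from the reactant as the data set optimised it on its own; unless something else is named they are given in electronic energy, in the gas phase, at B3LYP-D3/TZVP. Bond orders and charges are ours, at B3LYP-D3(BJ)/def2-SVP on the geometries of the RGD1 data set; the energies are that set's own, at B3LYP-D3/TZVP; the set assigned the saddle point to this reaction with a trained classifier, and it reports no path followed from it at a DFT level. The calculation gives a 104.3 kcal/mol barrier in electronic energy at B3LYP-D3/TZVP in the gas phase (above the reactant as the data set optimised it on its own). Between the two sides it gives a reaction energy in electronic energy at B3LYP-D3/TZVP in the gas phase (between the molecules of the two sides, each as the data set optimised it on its own) that comes to 33.6 kcal/mol. For the way back it gives a reverse barrier in electronic energy at B3LYP-D3/TZVP in the gas phase (above the product as the data set optimised it on its own) that comes to 70.7 kcal/mol.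

I go item by item. On the ring-closing bond: the blind forecast of 2.05 Å for C5-C3 at the transition state came out 0.33 Å too long. On the bond to oxygen: the forecast of 1.95 Å for C8-O4 came out 0.16 Å too long. On the look of the saddle point: the blind forecast that the transition state would be late does not hold: this is a central transition state. On the height: the blind forecast of 52.0 kcal/mol for the barrier in electronic energy at B3LYP-D3/TZVP in the gas phase (above the reactant as the data set optimised it on its own) came out 52.3 kcal/mol too low.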